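`[RhH2+:1]<-1<-2(<-[CH2:7]=[CH:2]1[C@]1(CC[C@@H]([C@@H](C(O)=O)CO)[O:5]1)C)(<-[OH:8]C)<-[P:6](C)(C)c1ccccc1[P:3]2(C)C`

A: Both sides of this step keep the ring through O5, its side chain with the acid and the alcohol, and the benzene backbone between P3 and P6.

B: The change sits at the alkene C2-C7. Here is the step: `[RhH2+:1]<-1<-2(<-[CH2:7]=[CH:2]1[C@]1(CC[C@@H]([C@@H](C(O)=O)CO)[O:5]1)C)(<-[OH:8]C)<-[P:6](C)(C)c1ccccc1[P:3]2(C)C>>[RhH+:1]<-1(<-[P:6](c2c([P:3]1(C)C)cccc2)(C)C)(<-[OH:8]C)[C@H:2]([C@@]1([O:5][C@@H](CC1)[C@@H](C(=O)O)CO)C)[CH3:7]`

A: What sits on the metal?

B: In the starting complex Rh1 carries bis(dimethylphosphino)benzene and methanol. The alkene C2-C7 sits on it side-on, beside H1 and a second hydrogen. The step is a hydride shift from a cationic rhodium dihydride to the end carbon of a bound alkene. The whole is a cation with one charge, treated without a counterion. The neural network potential OrbMol v2 yielded both energies and geometries. The alkene starts lined up with the bond from Rh1 to H1, so no turn is in the barrier.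

A: A forecaster worked from the structures, the kind of step and a remark on the starting form, and no number.

B: The forecaster reasoned that the two phosphorus donors held tightly and that their methyl groups left room around the metal. It judged that the remaining hydride sat opposite a weak donor or the new alkyl, leaving the metal rich enough in electrons to keep a hydride while the positive charge kept the alkene electrophilic. It pictured a short four-centred slide of H1 onto C7 with little reorganisation, and it took such a migration from a dihydride for an easy one. It placed Rh1 on the internal carbon C2 beside the quaternary ring carbon, a crowded secondary alkyl whose strain it thought would push the barrier up a little. It supposed that O5 or an agostic contact from the new methyl group could fill the opened site, with methanol staying on the metal. It weighed a new carbon-hydrogen bond and metal-carbon bond against the lost alkene pi bond and metal-hydrogen bond, called the step fairly downhill, and trimmed that for strain at C2 and the lost alkene donation. At the saddle point it kept H1 largely on the metal, with its bond only part stretched.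

A: What did the calculation give?

B: OrbMol v2 imitates ωB97M-V/def2-TZVPD; a small network taught at that level on similar steps corrected its electronic energies. One arrangement of the ligands was computed. The measure is gas-phase electronic energy, from the first minimum. The hydride crosses a 2.4 kcal/mol barrier. The barrier is that of one starting conformer. On the barrier the forecaster named 7.0 kcal/mol, which is 4.6 kcal/mol too high.

A: And the overall energy of the step?

B: Counted from the start, the final form is 3.8 kcal/mol lower. On the end minus the start the forecaster gave -9.0 kcal/mol, which is 5.2 kcal/mol too low. The profile also holds a return barrier of 6.2 kcal/mol. In one direction, forward or back, the barrier is near the error of the method. The electronic energies include no zero-point energy, and a hydrogen moves in this step.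

A: How do the bonds around H1 move?

B: Rh1-H1 runs from 1.58 Å through 1.61 Å in the transition state to 1.84 Å. On Rh1-H1 at the transition state the forecaster named 1.68 Å, which is 0.07 Å too long. At the saddle point Rh1-C7 reads 2.25 Å; it is 2.28 Å at the start and 2.32 Å at the end. No length is given for C7-H1 at the saddle point, where the method is less certain. C7-H1 is 1.19 Å at the end. C7-H1 forms, and Rh1-H1 and Rh1-C7 pass into an agostic contact. At the end H1 and C7 are held by Rh1 in an agostic contact, which the drawing leaves out.

A: What happens in the rest of the frame?

B: C2-C7 runs from 1.38 Å through 1.42 Å at the saddle to 1.49 Å. At the saddle point Rh1-C2 is 2.18 Å, at the end 2.08 Å. The angle C2-Rh1-H1 reads about 85° at the saddle, against about 100° at the start and 70° at the end. Rh1-P6 is 2.36 Å at the start, 2.32 Å at the saddle and 2.23 Å at the end. At the start Rh1-P3 is 2.25 Å, at the transition state 2.29 Å, at the end 2.34 Å.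

A: What about H8 on the methanol and O5 in the ring?

B: The distance H8···O5 passes from 1.7 Å at the start to 1.7 Å in the transition structure and to 1.6 Å at the end.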